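What does this step do to its two molecules, atom by atom?

Look at the groups on and next to the reacting atoms in the drawing: `Br[C:6]([CH:3]=[CH2:9])=[CH2:1].C[C:7](C1CC1)=[S:4]>>C[C@@:7]1(C2CC2)[CH2:1][C:6](Br)=[CH:3][CH2:9][S:4]1`. As drawn, from left to right, this step is a hetero-Diels-Alder reaction of a diene with a thiocarbonyl compound. On the left, the diene is a chain of four carbons, C1, C6, C3 and C9, with double bonds at C1-C6 and C3-C9. Its ends, C1 and C9, are methylene ends. Bromine sits on C6, right next to C1, and C3, right next to C9, carries one hydrogen. The thiocarbonyl compound has its double bond between C7 and S4. C7 bears a methyl group and a cyclopropyl group, and S4 has no other partner. On the right stands one molecule, a six-membered ring that runs S4, C7, C1, C6, C3, C9 and closes back on sulfur. Two bonds are new: C1-C7 forms between a methylene end and the carbon with the methyl and cyclopropyl groups, and C9-S4 forms between the other methylene end and sulfur. The double bonds of the left side are gone: C7-S4, C1-C6 and C3-C9 each drop to a single bond. C6-C3 rises to a double bond, with bromine on C6. C7 is drawn with one definite configuration.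

Electronic energies in the gas phase are used throughout; by reaction energy is meant the difference between the separate, relaxed molecules of the two sides; the two levels differ in how the energy is computed, not in the structures: the geometries are those of B3LYP-D3(BJ)/def2-SVP. This step's reaction energy is -34.1 kcal/mol at B3LYP-D3(BJ)/def2-SVP and -36.9 kcal/mol at ωB97M-V/def2-TZVP; that is a shift of -2.8 kcal/mol. Over 160 counted steps of this class, the shift has a median of -3.8 kcal/mol, eight of ten from -5.9 kcal/mol to -1.6 kcal/mol; this step, one of those counted, lies inside that span. For a further step of this class, the reaction energy at ωB97M-V/def2-TZVP is estimated as the one at B3LYP-D3(BJ)/def2-SVP less 3.8 kcal/mol, allowing 2.2 kcal/mol (how far that span reaches from its median); the margin is on the shift between the two levels alone, not on how accurate either level is; in this class the margin exceeds half of the median shift (2.2 kcal/mol against 3.8 kcal/mol): eight of ten counted steps shift the same way, by anything from -5.9 kcal/mol to -1.6 kcal/mol, so the rule gives the direction rather than the size. Worked on this step, -34.1 kcal/mol less 3.8 kcal/mol makes -37.9 kcal/mol, against -36.9 kcal/mol at ωB97M-V/def2-TZVP, a gap of 1.0 kcal/mol, inside the margin; if the 3.8 kcal/mol is left out, the gap comes to 2.8 kcal/mol.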